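`C[C:2](=[O:4])/[CH:5]=[CH:8]\[O:1][CH:6]=O>>C/[C:2]([O:4][CH:6]=O)=[CH:5]/[CH:8]=[O:1]`

`CC[C:6](=O)[O:1]/[CH:8]=[CH:5]\[C:2](C)=[O:4]>>CC[C:6](=O)[O:4]/[C:2](C)=[CH:5]\[CH:8]=[O:1]`

As drawn, from left to right, either reaction is a 1,5-shift of an acyl group between the two oxygens of an enol ester of a 1,3-dicarbonyl compound.

One group separates the two substrates: C6 carries a hydrogen in the hydrogen member and an ethyl group in the ethyl member. Each substrate is a methyl ketone whose carbonyl carbon C2 is joined to the alkene C5-C8. C8 carries the ester oxygen O1, and O1 carries the acyl carbon C6. The hydrogen member is the formate of this enol, and the ethyl member is the propanoate. Between O1 and O4 lie three carbons: C8, C5 and C2.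

In both reactions the new bond O4-C6 forms and O1-C6 breaks, so C6 passes from one oxygen to the other. C2-C5 and C8-O1 each rise to a double bond, while O4-C2 and C5-C8 each drop to a single bond. The varied group sits right on C6, the atom that gains the bond to O4 and loses the bond to O1. The carbonyl oxygen on C6 stays on C6 in both drawings, and the methyl group stays on C2. Each product is again an enol ester, now with the acyl group on O4, and C8 is an aldehyde carbon with O1 as its carbonyl oxygen. The hydrogen member gives a formate and the ethyl member a propanoate.

Each structure is the one optimised in the gas phase, with the solvent model added by a single-point calculation; the barriers are given in electronic energy, all of them at B3LYP-D3(BJ)/def2-SVP; which barrier is the lower is said only for gaps over 1.0 kcal/mol; both members' barriers are counted from the reactant at its lowest located minimum.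

The hydrogen member's barrier stands at 14.5 kcal/mol and the ethyl member's at 15.1 kcal/mol in the gas phase; with 0.6 kcal/mol between the two, the barriers are too close to call.

In a conductor-like polarizable continuum model of toluene one finds a barrier of 14.7 kcal/mol for the hydrogen member and of 15.8 kcal/mol for the ethyl member; between the two lies a gap of 1.1 kcal/mol, the hydrogen member being the lower.

The hydrogen member's barrier moves by +0.2 kcal/mol from the gas phase to the conductor-like model of toluene, the ethyl member's by +0.7 kcal/mol; taken as the ethyl member's barrier less the hydrogen member's, the gap is +0.6 kcal/mol in the gas phase and +1.1 kcal/mol in the conductor-like model of toluene, a move of 0.5 kcal/mol.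

Taking the counted pairs of the class together, 311 pairs of 235 reactions, a single barrier moves by a median of 0.3 kcal/mol, the gap of a pair by a median of 0.2 kcal/mol, signs left aside; eight of ten gaps stay within 0.5 kcal/mol; where the gap is called in the gas phase, in 175 pairs, the order holds in the conductor-like model of toluene in 158, turns in none and is too close to call in 17; this pair is one of those counted.

Turning to a further pair of the class, the gap in the conductor-like model of toluene is estimated as the gap in the gas phase, plus or minus 0.5 kcal/mol in eight cases of ten; a barrier by itself moves by 0.3 kcal/mol in the median, more than a gap (0.2 kcal/mol) but less than twice as far; what is counted is what the change of medium does to a pair's gap, not the error of the continuum model.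

This pair's own move of the gap, 0.5 kcal/mol, lies within the 0.5 kcal/mol that covers eight cases of ten; the order of the two is too close to call in the gas phase and called in the conductor-like model of toluene, with the hydrogen member the lower.

How often such an estimate holds was counted on some computed cases of the class; for further cases it may hold less often.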